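Can you take me through the step `C[N+:10](=[CH2:4])[CH-:2]/[C:7](C)=[C:5](/c1cccnc1)[CH3:1]>>C[N:10]([CH3:4])/[CH:2]=[C:7](/C)[C:5](c1cccnc1)=[CH2:1]`: where does its transition state lie, and how high is its barrier?

Let us begin with the bonds that have to be made and broken. H1-C4 forms and H1-C1 breaks, so H1 leaves one carbon for another. We will take it slowly and read the drawing before any number comes in.

C1 is a methyl carbon on C5, and C5 also carries the pyridine ring. C5 is joined by a double bond to C7, which bears a methyl group of its own and is joined to C2. C2 carries the formal negative charge and is bonded to N10. N10 carries the formal positive charge, a methyl group and a double bond to the methylene carbon C4. Read the chain from one carbon to the other: C1, C5, C7, C2, N10, C4.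

Now the other side of the drawing. C1-C5 rises to a double bond, C7-C2 rises to a double bond, C5-C7 drops to a single bond and N10-C4 drops to a single bond. C4 has become a methyl group on N10, C2 carries one hydrogen, and both formal charges are gone. The pyridine ring stays on C5.

As drawn, from left to right, this step is a [1,6] shift of hydrogen from a methyl group, cis to the dipole on the far carbon of the vinyl group, to the methylene end of a vinyl azomethine ylide, giving an N-methyl-1-aminodiene.

Two conventions come in here. Unless something else is named, barriers are counted from the minimum at the reactant end of the path and given in electronic energy, in the gas phase, at B3LYP-D3(BJ)/def2-SVP. Bond orders are Wiberg bond orders in the IAO basis. Along the path the bonds change in one stage. The atoms to watch along the way are H1, C1 and C4.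

Where does the transition state lie? The transition state is reached at 41% of the stretch of the path in which the bonds change. Look at H1 with its two carbons, C4 and C1, at that point: 41% of the way along the stretch of the path in which the bonds change, the electronic energy at B3LYP-D3(BJ)/def2-SVP in the gas phase lies 3.5 kcal/mol above the minimum at the reactant end of the path; H1-C4 measures 1.50 Å (bond order 0.36), H1-C1 measures 1.28 Å (0.57).

How high is the barrier, then? The calculation gives a 3.5 kcal/mol barrier above the minimum at the reactant end of the path, in electronic energy at B3LYP-D3(BJ)/def2-SVP in the gas phase. Beside it stands a 6.1 kcal/mol barrier above the minimum at the reactant end of the path, in electronic energy at ωB97M-V/def2-TZVP//B3LYP-D3(BJ)/def2-SVP in the gas phase.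

Is this transition state early or late? At the transition state the two forming and breaking bonds stand, on average, at 35% of their change in bond order; under 40% counts as early and over 60% as late, so it is early; the per cent of the stretch measures something else, the place on the way.

The next point to look at again concerns H1-C4 and H1-C1: 76% of the way along the stretch of the path in which the bonds change, the electronic energy at B3LYP-D3(BJ)/def2-SVP in the gas phase lies 10.2 kcal/mol below the minimum at the reactant end of the path; H1-C4 measures 1.12 Å (bond order 0.83), H1-C1 measures 1.76 Å (0.11). At 76% of that stretch the path is not yet at its end: the energy there lies 11.3 kcal/mol above the minimum at the product end of the path. For the step as a whole the calculation finds a -21.5 kcal/mol reaction energy between the minima at the two ends of the path, in electronic energy at B3LYP-D3(BJ)/def2-SVP in the gas phase.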